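Look at what sits on the reacting atoms in `N#C[C:3]#[N+:9][O-:6].CO[C:1]1=[CH:7]CCCC1=O>>CO[C@:1]12C(=O)CCC[C@H:7]1[O:6][N:9]=[C:3]2C#N`. As drawn, from left to right, this step is a 1,3-dipolar cycloaddition of a nitrile oxide to an alkene. The nitrile oxide `N#C[C:3]#[N+:9][O-:6]` is a short chain: a cyano group on C3, a triple bond from C3 to N9, and O6 on N9, with the plus charge drawn on N9 and the minus charge on O6. The alkene `CO[C:1]1=[CH:7]CCCC1=O` is a ketone with a six-membered ring. Its double bond lies between C1 and C7. C1 carries a methoxy group and is bonded directly to the ketone carbon; C7 carries one hydrogen and is bonded to a ring methylene. C3-C1 forms, and O6-C7 forms in the same step. C1-C7 drops to a single bond, and C3-N9 drops to a double bond. At the saddle point the reacting atoms form a ring of five atoms. In the product `CO[C@:1]12C(=O)CCC[C@H:7]1[O:6][N:9]=[C:3]2C#N` the drawn charges are gone, and C1 and C7 are both drawn as stereocentres. Barriers are told in electronic energy, at B3LYP-D3(BJ)/def2-SVP; a barrier is counted from the separated molecules; nothing was optimised in a solvent model: the gas-phase geometries are kept, and the energy in such a model is computed on them as they are. In the gas phase this step's barrier is 10.3 kcal/mol; in a conductor-like polarizable continuum model of acetonitrile it is 13.2 kcal/mol: the change of medium shifts the barrier by +2.9 kcal/mol. With 1,540 steps of this class counted, the barrier shifts by a median of +1.6 kcal/mol, in eight of ten steps by +0.8 kcal/mol to +3.0 kcal/mol; this step, itself counted, lies within that span. With a further step of the class in view, the class's rule gives that step's barrier in the conductor-like model of acetonitrile as the one in the gas phase plus 1.6 kcal/mol, plus or minus 1.4 kcal/mol (so far does the span reach from its median); the margin is on the shift alone, not on how true the continuum model is; more than half of the median shift is margin here (1.4 kcal/mol of 1.6 kcal/mol): the direction carries to a further step, the size much less so. For the step at hand, 10.3 kcal/mol plus 1.6 kcal/mol gives 11.9 kcal/mol; the calculation in the conductor-like model of acetonitrile gives 13.2 kcal/mol; the gap, 1.3 kcal/mol, lies inside the margin; the barrier in the gas phase, left as it is, lies 2.9 kcal/mol from the value computed in the conductor-like model of acetonitrile.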